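Which bonds change in this step, and what sits at the atoms that carry them?

Here is the step as drawn: `C[N:5]1[C:6](=[O:7])[C:4](=O)[CH:1]=[C:9]1c1c(F)c(F)c(F)c(F)c1F>>C/[N:5]=[C:9](\c1c(F)c(F)c(F)c(F)c1F)[CH:1]=[C:4]=O.[C-:6]#[O+:7]`. The step drawn here, read from left to right, is a loss of carbon monoxide from a pyrrole-2,3-dione to an imidoylketene.

The reactant, `C[N:5]1[C:6](=[O:7])[C:4](=O)[CH:1]=[C:9]1c1c(F)c(F)c(F)c(F)c1F`, holds a five-membered ring made of N5, C6, C4, C1 and C9. N5 is the ring nitrogen and carries a methyl group. Its neighbour C6 is a carbonyl carbon with O7 as its oxygen. C6 is joined on its other side to C4, a second carbonyl carbon, whose oxygen bears no label. C1 carries one hydrogen and is joined by a double bond to C9. C9 carries a pentafluorophenyl group, a benzene ring with fluorine on all five free positions, and it closes the ring through its single bond to N5.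

Now the changes. Two bonds break, N5-C6 and C6-C4, and both of them are bonds to C6. C6 departs with O7 as carbon monoxide, `[C-:6]#[O+:7]`, where C6-O7 is drawn as a triple bond, with a negative charge on C6 and a positive one on O7. N5-C9 rises to a double bond. C1-C9 drops to a single bond. C4-C1 rises to a double bond. The other product, `C/[N:5]=[C:9](/[CH:1]=[C:4]=O)c1c(F)c(F)c(F)c(F)c1F`, is an open chain, with C9 standing between N5 and C1, and with C4 holding double bonds to both C1 and its oxygen.

Every structure stays as optimised in the gas phase; a solvent model changes the energy alone; a barrier is counted from the reactant at its lowest located minimum; all barriers rest on electronic energies from B3LYP-D3(BJ)/def2-SVP. For this step a barrier of 48.5 kcal/mol in a conductor-like polarizable continuum model of acetonitrile stands beside one of 50.1 kcal/mol in the SMD (solvation model based on density) continuum model of acetonitrile, and the shift is +1.6 kcal/mol. Looking at all 245 counted steps of this class, this change of model moves the barrier by +1.6 kcal/mol in the median; +1.3 kcal/mol to +1.9 kcal/mol covers eight of ten steps; this step is one of the counted; it lies within that span. Should a further step of the class come up, the barrier in the conductor-like model of acetonitrile plus 1.6 kcal/mol serves as the estimate of the one in the SMD model of acetonitrile; that estimate has a margin of 0.3 kcal/mol, the span's greatest distance from the median; the margin speaks of the shift alone and leaves open whether either model is right. Put to this step, the rule gives 48.5 kcal/mol plus 1.6 kcal/mol, or 50.1 kcal/mol: to the tenth the barrier computed in the SMD model of acetonitrile; without the 1.6 kcal/mol of the rule the gap is 1.6 kcal/mol.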